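How much does the barrier to opening a three-membered carbon-nitrogen ring move when the one group exchanged sits at the opposite end of the benzene ring on nitrogen? All six members undergo the same step, written here for the trifluoromethoxy member: `N#C[C:8]1(C#N)[CH2:2][N:9]1c1ccc(OC(F)(F)F)cc1>>N#C[C-:8](C#N)[N+:9](c1ccc(OC(F)(F)F)cc1)=[CH2:2]`. The three-membered ring consists of N9, C2 and C8. C8 carries two cyano groups, C2 is a methylene carbon, and N9 carries the benzene ring. In the step, C8-C2 breaks and N9-C2 rises to a double bond. The nitrogen and the dicyano carbon stay joined, and the ring becomes an open chain of three atoms. This open form, `[CH2:2]=[N+:9](c1ccc(OC(F)(F)F)cc1)[C-:8](C#N)C#N`, is drawn with a positive formal charge on N9 and a negative formal charge on C8.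

The members differ at a single place, the ring carbon para to N9. The varied group therefore belongs to none of the reacting atoms, and the benzene ring stands between it and N9. The members can be grouped by the atom that joins this group to the ring. In the trifluoromethoxy member, `N#CC1(C#N)CN1c1ccc(OC(F)(F)F)cc1`, that atom is an oxygen, which carries a trifluoromethyl group. In the cyclobutyl member, `N#CC1(C#N)CN1c1ccc(C2CCC2)cc1`, and the propyl member, `CCCc1ccc(N2CC2(C#N)C#N)cc1`, it is a saturated carbon, part of a four-membered ring in one and of an open chain in the other. In the formyl member, `N#CC1(C#N)CN1c1ccc(C=O)cc1`, and the trifluoroacetyl member, `N#CC1(C#N)CN1c1ccc(C(=O)C(F)(F)F)cc1`, it is a carbonyl carbon, which bears a hydrogen in one and a trifluoromethyl group in the other. The 2-fluorophenyl member, `N#CC1(C#N)CN1c1ccc(-c2ccccc2F)cc1`, has a second benzene ring in this place, with a fluorine ortho to the link between the two rings.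

Do these kinds of attachment separate the barriers? For the energies, the level is ωB97M-V/def2-TZVP//B3LYP-D3(BJ)/def2-SVP in the gas phase and the energies are given in electronic energy, unless something else is named; a barrier is counted from the reactant at its lowest located minimum. The oxygen-linked group comes first, beside a group linked through a saturated carbon: the barrier in electronic energy above the reactant at its lowest located minimum at ωB97M-V/def2-TZVP//B3LYP-D3(BJ)/def2-SVP in the gas phase for the trifluoromethoxy member, 32.7 kcal/mol, and that for the cyclobutyl member, 32.1 kcal/mol, are about the same. A carbonyl carbon and a saturated carbon are set side by side next, and the barrier in electronic energy above the reactant at its lowest located minimum at ωB97M-V/def2-TZVP//B3LYP-D3(BJ)/def2-SVP in the gas phase for the formyl member, 33.1 kcal/mol, and that for the propyl member, 32.2 kcal/mol, are about the same. The remaining pair both contain fluorine, and the barrier in electronic energy above the reactant at its lowest located minimum at ωB97M-V/def2-TZVP//B3LYP-D3(BJ)/def2-SVP in the gas phase for the trifluoroacetyl member, 33.5 kcal/mol, is higher than that for the 2-fluorophenyl member, 32.4 kcal/mol. The six barriers span a range of 1.4 kcal/mol between the lowest and the highest value of the barrier in electronic energy above the reactant at its lowest located minimum at ωB97M-V/def2-TZVP//B3LYP-D3(BJ)/def2-SVP in the gas phase in the series.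

Which other quantity can be set beside the barriers? The reaction energy compares the open form, with its separated formal charges, to the closed ring of the same member. In rising order of the reaction energy in electronic energy between the separate, relaxed molecules of the two sides at ωB97M-V/def2-TZVP//B3LYP-D3(BJ)/def2-SVP in the gas phase: the propyl member, 5.8 kcal/mol, and the cyclobutyl member, 5.9 kcal/mol, and the 2-fluorophenyl member, 6.4 kcal/mol, and the trifluoromethoxy member, 6.7 kcal/mol, about the same; the formyl member, 8.2 kcal/mol, and the trifluoroacetyl member, 9.0 kcal/mol, about the same.

The remaining questions concern the saddle point itself. Charges are IAO charges and bond orders are Wiberg bond orders in the IAO basis, at B3LYP-D3(BJ)/def2-SVP. Where does the saddle point lie between the closed ring and the open chain? The transition state is central in all six members. What charge do the two ends of the breaking bond carry there? C8 is the atom drawn with the negative formal charge in the open form, and the calculation places a charge of -0.04 e on C8 at the transition state of the trifluoromethoxy member, a charge of -0.04 e on C8 at the transition state of the cyclobutyl member and a charge of -0.04 e on C8 at the transition state of the propyl member. The other three members come with a charge of -0.04 e on C8 at the transition state of the 2-fluorophenyl member, a charge of -0.03 e on C8 at the transition state of the formyl member and a charge of -0.03 e on C8 at the transition state of the trifluoroacetyl member. On C2, the methylene carbon at the other end of that bond, the optimised structures have a charge of -0.10 e on C2 and a charge of -0.10 e on C2 at the transition state of the propyl member.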